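Here is the step, with labels on the reacting atoms: `N#Cc1cnc(N(C[CH:7]=[CH2:4])C(=O)c2cc3ccccc3o2)[c:9]c1>>N#Cc1cnc2[c:9](c1)[C@H:7]([CH2:4])CN2C(=O)c1cc2ccccc2o1`. What sits around C9? It is the radical centre of the reactant, a carbon of a pyridine ring that carries a cyano group. The ring carbon next to C9 bears the amide nitrogen. That nitrogen holds the benzofuran carbonyl group and a methylene, and the methylene is bonded to C7, the inner carbon of the allyl double bond. C4 is the terminal methylene end of that double bond. Which bonds change? C7-C9 forms, and C4-C7 becomes a single bond. In the product the radical sits on C4.

As drawn, the step is a five-membered ring closure by an aryl radical onto an allyl group.

What would you predict from the structures? The forecaster reasoned that the aryl radical at C9 would be very reactive and that the new carbon-carbon bond would be strong. You would expect an early transition state from that, so the forming C7-C9 bond should stay long. In the forecaster's view the electron-poor ring would make the radical electrophilic, which should lower the barrier slightly. The forecaster argued that the main cost would be geometric, since the short tether would make the alkene twist to reach C9.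

So how long is the forming bond at the transition state? The computation yields C7-C9 of length 2.28 Å at the transition state. The forecast of 2.30 Å for C7-C9 ended up 0.02 Å too long. And the double bond? You can set three pictures side by side: C4-C7 measuring 1.33 Å in the path's first minimum, C4-C7 measuring 1.35 Å in the transition structure and C4-C7 measuring 1.48 Å at the path's product end. The new bond in the product has C7-C9 at 1.51 Å at the path's end.

How high is the climb? The measure is gas-phase electronic energy, from the reactant-side minimum. Energies and structures were obtained with the neural network potential OrbMol v2. The calculation arrives at a barrier of 1.3 kcal/mol. On the energy of the climb, the blind guess of 5.5 kcal/mol for the barrier came out 4.2 kcal/mol too high. And where does the step finish? It closes with a -35.8 kcal/mol reaction energy, between the minima at either end. The path was followed from a single starting conformer. The potential mimics ωB97M-V in def2-TZVPD.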